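The bonds that have to be made and broken are read off the reaction as drawn: `C1C[C:6](=[O+:4][O-:3])C1.Fc1c(F)c(F)c(C[SH:9])c(F)c1F>>Fc1c(F)c(F)c(C[S:9][C:6]2([O:4][OH:3])CCC2)c(F)c1F`.

The step drawn here, read from left to right, is an addition of the S-H bond of a single thiol molecule across a carbonyl oxide, computed in the gas phase.

Which bonds are new and which are gone? C6-S9 and O3-H9 are new on the product side, and S9-H9 is gone. C6-O4 drops to a single bond.

What does the left side hold? One molecule is a four-membered ring of carbon atoms with a chain of two oxygen atoms attached to one ring member. That member is C6, joined to O4 by a double bond. O4 bears a formal plus charge and the terminal O3 a formal minus charge. The other molecule is the thiol: S9 carries H9 and a methylene group, and that methylene group stands on a benzene ring with five fluorine atoms.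

Which atom takes the hydrogen? H9 stands on S9 on the left and on O3 on the right, at the oxygen end that bears the formal minus charge as drawn.

Which atom takes the sulfur? S9 binds at C6, the carbon of the double bond to O4.

What does the right side hold? It holds a single neutral molecule with no formal charges. In it, S9 is a thioether sulfur linking C6 to the methylene group, and O4 and O3 make up a hydroperoxy group on C6.

A single level serves throughout, B3LYP-D3(BJ)/def2-SVP in the gas phase, for geometries and harmonic frequencies too; the class is one in which two molecules become one; both reaction energies are differences between the separate, relaxed molecules of the two sides, product side less reactant side; ideal gases, 1 atm for each species, 298.15 K: so the free energies are defined; the entropy term is the step's change of entropy times minus the temperature, and entropy that is lost gives that term a plus sign.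

This step has an electronic reaction energy of -51.1 kcal/mol; in free energy it stands at -32.7 kcal/mol: a correction of +18.4 kcal/mol.

The entropy term, taken alone, is +14.4 kcal/mol: joining two molecules into one turns translation and rotation into vibration; what is left of the correction, +4.0 kcal/mol, is zero-point energy and thermal enthalpy.

For the 30,148 computed steps of whatever class in which two molecules become one, the largest with 28 non-hydrogen atoms, the median of the corrections is +18.1 kcal/mol and four in five fall between +16.0 kcal/mol and +19.8 kcal/mol; so the rule by the count of molecules reads, for a step of no known class: its electronic reaction energy plus 18.1 kcal/mol, with 2.1 kcal/mol as the margin. That margin comes from the classes counted, most of them cycloadditions, and does not hold for every class: many steps that join two molecules add only about 15 kcal/mol.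

In this one class 92 steps are counted: median correction +17.8 kcal/mol, four fifths of them between +17.0 kcal/mol and +19.1 kcal/mol; this step's own correction lies inside that range.

For a further step of the class: add 17.8 kcal/mol to its electronic reaction energy to obtain the one in free energy; margin 1.3 kcal/mol, that range's farthest reach from its median, which covers at least four in five of the counted steps; it is the correction's spread that the margin measures: how accurate the reaction energy is at this level is another matter.

This step by the count of molecules: -33.0 kcal/mol, against -32.7 kcal/mol from the calculation, a gap of 0.3 kcal/mol, inside the count's margin of 2.1 kcal/mol.

By the class's median, -51.1 kcal/mol plus 17.8 kcal/mol, the estimate for this step is -33.3 kcal/mol: a gap of 0.6 kcal/mol to the computed -32.7 kcal/mol, inside the class's margin of 1.3 kcal/mol; on this step the rule by the count of molecules is the closer of the two.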